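`CCC(=O)[C@:8]1(CC)[CH2:4][C:7](=O)[O:9]1`

A: C8 carries an ethyl group and a ketone group, and it is bonded to the ring oxygen O9 and to the methylene carbon C4. C7 stands between C4 and O9 and bears a carbonyl oxygen.

B: How large is the lactone ring?

A: It has four atoms, with the ketone group outside the ring.

B: Write the step out.

A: The reaction as drawn is `CCC(=O)[C@:8]1(CC)[CH2:4][C:7](=O)[O:9]1>>CCC(=O)[C:8](CC)=[CH2:4].O=[C:7]=[O:9]`. The step drawn here, read from left to right, is a loss of carbon dioxide from a beta-lactone ([2+2] cycloreversion to an alkene).

B: Which bonds are involved?

A: C4-C7 breaks and C8-O9 breaks. C4-C8 rises to a double bond, and O9-C7 rises to a double bond in the carbon dioxide on the right. The ketone group and the ethyl group stay on C8.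

B: Two bonds break in one drawing. What would one look for from the structures alone?

A: The forecaster reasoned that C8 would part with oxygen more readily than C4 parts with C7. It reasoned that the alkyl substitution at C8 would cushion developing positive character there.

B: And the ketone group on C8?

A: The forecaster thought it would work against a cationic center, but that the alkyl groups would outweigh it.

B: And C4-C7?

A: The forecaster expected help for that bond only late, once the carboxylate fragment could slide away. So C8-O9 should change before C4-C7.

B: One stage or two?

A: The forecaster pictured a single transition state with no intermediate, since a zwitterionic arrangement would have no well of its own.

B: Where on the path would that transition state sit?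

A: It should sit near the middle of the coordinate, with both partial bonds long and the alkene forming.

B: And its height?

A: The forecaster judged that a substituted carbon-oxygen bond should cleave at a lower cost than an unsubstituted one, and that breaking two bonds would still have its price.

B: Now the calculation. On what footing do we read it?

A: Energies are given in electronic energy at B3LYP-D3(BJ)/def2-SVP in the gas phase, unless something else is named, and a barrier is counted from the minimum at the reactant end of the path. By bond order is meant the Wiberg bond order in the IAO basis, by charge the IAO charge.

B: Start with the two ring bonds that break. Where do C4-C7 and C8-O9 stand near the start of the stretch?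

A: At 1% of the stretch of the path in which the bonds change the electronic energy at B3LYP-D3(BJ)/def2-SVP in the gas phase is 7.7 kcal/mol above the minimum at the reactant end of the path, with C4-C7 at 1.52 Å (bond order 0.94), C8-O9 at 1.67 Å (0.79).

B: Where is the saddle point, and what do the same two bonds look like there?

A: The transition state lies at 55% of the stretch of the path in which the bonds change. The molecule at that point has this shape: at 55% of the stretch of the path in which the bonds change the electronic energy at B3LYP-D3(BJ)/def2-SVP in the gas phase is 34.7 kcal/mol above the minimum at the reactant end of the path, with C4-C7 at 1.76 Å (bond order 0.58), C8-O9 at 2.21 Å (0.16).

B: Which of the two ring bonds stands further on there?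

A: At the transition state, C8-O9 is further along than C4-C7. On its place along the path, the blind forecast that the transition state would be central holds: judged by how far the bond changes have come, the transition state is central.

B: How high is it?

A: The climb comes out as a barrier in electronic energy above the minimum at the reactant end of the path at B3LYP-D3(BJ)/def2-SVP in the gas phase that comes to 34.7 kcal/mol. Beside it stands a barrier in electronic energy above the minimum at the reactant end of the path at ωB97M-V/def2-TZVP//B3LYP-D3(BJ)/def2-SVP in the gas phase that comes to 40.9 kcal/mol. The blind forecast of 38.0 kcal/mol for the barrier in electronic energy above the minimum at the reactant end of the path at B3LYP-D3(BJ)/def2-SVP in the gas phase lies 3.3 kcal/mol over the calculated value.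

B: Do the two breaking bonds change together or one after the other?

A: C8-O9 reaches half of its change at 38% of the stretch of the path in which the bonds change, whereas C4-C7 reaches half of its change at 61% of that stretch. For the sequence, the blind forecast that C8-O9 would change before C4-C7 along the path holds: along the path C8-O9 changes before C4-C7.

B: And the shape of the path as a whole?

A: The forecast that the path would run in one stage holds: the path runs in one stage.

B: What do C4-C7 and C8-O9 look like beyond the transition state?

A: At 99% of the stretch of the path in which the bonds change the electronic energy at B3LYP-D3(BJ)/def2-SVP in the gas phase is 10.0 kcal/mol above the minimum at the reactant end of the path, with C4-C7 at 2.27 Å (bond order 0.08), C8-O9 at 2.44 Å (0.01). The point at 99% of that stretch is not the path's end: its energy stands 23.7 kcal/mol above the minimum at the product end of the path. The step carries a -13.7 kcal/mol reaction energy in electronic energy between the minima at the two ends of the path at B3LYP-D3(BJ)/def2-SVP in the gas phase.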